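Notes to self on one saddle point, reaction as drawn: `O=C(C(F)(F)F)[C:1]#[N+:9][S-:7].c1coc([CH:3]=[O:6])n1>>O=C(C(F)(F)F)[C:1]1=[N:9][S:7][O:6][C@@H:3]1c1ncco1`.

Two bonds have to be made, C1-C3 and S7-O6, and neither partner loses a bond outright. C1-C3 joins the nitrile carbon to the carbonyl carbon of the aldehyde. S7-O6 joins the terminal sulfur to the carbonyl oxygen. Two existing bonds change as well: C1-N9 is drawn triple on the left and double on the right, and C3-O6 is drawn double on the left and single on the right. N9 carries the plus charge and S7 the minus charge on the left, and both are neutral on the right. The product holds a new five-membered ring. C3 keeps its hydrogen and its bond to the oxazole ring, and it is a stereocentre as drawn.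

As drawn, from left to right, this step is a 1,3-dipolar cycloaddition of a nitrile sulfide to a carbonyl group. This way round is computed here as a rival to the other one; whether partners of these two kinds take it in an experiment is not said here.

What does it cost to reach the saddle point? From which zero is that cost counted, and how much does the number move when the same structures go to other levels? Where does the path end?

A reminder for the count: what follows is electronic energy at ωB97M-V/def2-TZVP on geometries from B3LYP-D3(BJ)/def2-SVP in the gas phase wherever nothing else is named, with each barrier counted from the separated molecules. The step has a barrier of 13.9 kcal/mol in electronic energy above the separated molecules at ωB97M-V/def2-TZVP//B3LYP-D3(BJ)/def2-SVP in the gas phase.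

The two partners also meet in a complex at the reactant end of the path, and that minimum is a starting point of its own. Measured from there, the step has a barrier of 18.0 kcal/mol in electronic energy above the complex of the two partners at ωB97M-V/def2-TZVP//B3LYP-D3(BJ)/def2-SVP in the gas phase. Two zeros, then: how far apart do they lie at the level of the geometries? Counted from the complex of the two partners the barrier in electronic energy at B3LYP-D3(BJ)/def2-SVP in the gas phase is 7.1 kcal/mol higher than counted from the separated molecules. One caution: in a basis of this size each partner borrows the other's basis functions once the two are close, which lowers the complex and the transition state by a few kcal/mol against the separated molecules (basis-set superposition).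

Now the level of theory, one method beside the next. Keeping the structures of the saddle point and of the minima on both sides as B3LYP-D3(BJ)/def2-SVP gave them, the barrier in electronic energy above the separated molecules in the gas phase is 11.6 kcal/mol at B3LYP-D3(BJ)/def2-SVP, 16.6 kcal/mol at M06-2X/def2-TZVP, 16.2 kcal/mol at ωB97X-D/6-311+G(d,p), 14.8 kcal/mol at ωB97X-D/def2-SVP and 13.9 kcal/mol at ωB97M-V/def2-TZVP. Read against the level that made the geometries, going from B3LYP-D3(BJ)/def2-SVP to ωB97X-D/def2-SVP//B3LYP-D3(BJ)/def2-SVP, in electronic energy in the gas phase, raises the barrier, counted from the separated molecules, by 3.2 kcal/mol. Likewise, going from B3LYP-D3(BJ)/def2-SVP to ωB97X-D/6-311+G(d,p)//B3LYP-D3(BJ)/def2-SVP, in electronic energy in the gas phase, raises the barrier, counted from the separated molecules, by 4.6 kcal/mol. And going from B3LYP-D3(BJ)/def2-SVP to M06-2X/def2-TZVP//B3LYP-D3(BJ)/def2-SVP, in electronic energy in the gas phase, raises the barrier, counted from the separated molecules, by 5.0 kcal/mol.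

Where does the step lead? It closes the ring drawn on the right. The step ends with a reaction energy of -30.7 kcal/mol in electronic energy between the minima at the two ends of the path at ωB97M-V/def2-TZVP//B3LYP-D3(BJ)/def2-SVP in the gas phase. The path also has a reaction energy of -13.2 kcal/mol in electronic energy between the minima at the two ends of the path at B3LYP-D3(BJ)/def2-SVP in the gas phase.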